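The fluoro member: `F[C:4](=[CH2:9])[CH:2]=[O:1].CO[C:7](OC)=[CH2:6]>>CO[C:7]1(OC)[CH2:9][C:4](F)=[CH:2][O:1][CH2:6]1`. The chloro member: `Cl[C:4](=[CH2:9])[CH:2]=[O:1].CO[C:7](OC)=[CH2:6]>>CO[C:7]1(OC)[CH2:9][C:4](Cl)=[CH:2][O:1][CH2:6]1`.

The two reactions shown share their class: either one, taken from left to right as drawn, is a hetero-Diels-Alder reaction of a heterodiene with an alkene.

Same in both: the alkene partner, with two methoxy groups on C7 and a methylene end at C6, and a heterodiene running O1, C2, C4, C9, with double bonds at C2-O1 and C9-C4. Each left-hand side holds two molecules, each right-hand side one molecule with a six-membered ring that contains one oxygen. The ring runs O1, C2, C4, C9, C7, C6 and back to O1. Two bonds form, the same pair in both members: C9-C7 and O1-C6. Three double bonds are gone: C2-O1 drops to a single bond, C9-C4 drops to a single bond and C7-C6 drops to a single bond. C4-C2 rises to a double bond. The one group changed is the halogen on C4: fluorine in the fluoro member, chlorine in the chloro member. On the left-hand side it sits on the heterodiene's C4, the atom shared by the changing bonds C9-C4 and C4-C2. On the right-hand side it sits on that same atom, now a ring carbon of the C4-C2 double bond, with C9 as its other ring neighbour.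

Both reaction energies are defined alike: the difference between the separate, relaxed molecules of the two sides, with the left-hand side subtracted; the four numbers rest on the structures optimised at B3LYP-D3(BJ)/def2-SVP, on which the harmonic frequencies are computed at the same level; lower means more negative or less positive, and a lower member is named only where the two differ by more than 1.0 kcal/mol; the four reaction energies are computed at B3LYP-D3(BJ)/def2-SVP for the gas phase; in the free energies the temperature is 298.15 K and each molecule is an ideal gas at 1 atm; both reactions join two molecules into one; the entropy lost with the free motion of two molecules enters only the free energy, with a plus sign.

For the reaction energy in electronic energy the calculation returns -27.1 kcal/mol for the fluoro member and -29.3 kcal/mol for the chloro member, so that the chloro member lies 2.2 kcal/mol lower.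

The reaction energies in free energy are -7.4 kcal/mol (the fluoro member) and -9.3 kcal/mol (the chloro member): the chloro member is lower in reaction energy by 1.9 kcal/mol.

The chloro member's reaction energy less the fluoro member's equals the energy of an exchange on paper, in which the chloro member's reaction runs forwards and the fluoro member's backwards.

From electronic energy to free energy, +19.7 kcal/mol is the shift of the fluoro member's reaction energy and +20.0 kcal/mol that of the chloro member's; the difference reads -2.2 kcal/mol in electronic energy and -1.9 kcal/mol in free energy and so changes by 0.3 kcal/mol.

Within the class (112 counted pairs from 141 reactions), the median sizes are 19.0 kcal/mol for the shift of a reaction energy and 0.2 kcal/mol for the change of a difference; in eight pairs out of ten the change stays at 0.4 kcal/mol or less; a lower member can be named in electronic energy in 76 pairs: in free energy the same member is lower in 69, the other in none, and the call is too close in 7; this pair is one of the pairs counted for the class.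

For a pair of the class that was not counted, take the difference in free energy to be its value in electronic energy: within 0.4 kcal/mol of that value eight times out of ten; of the 76 ranked pairs the ranking survives in 69; for a single reaction energy the median shift is 19.0 kcal/mol: at least twice a difference's 0.2 kcal/mol; the 0.4 kcal/mol reflects how the differences scatter, not how accurate the harmonic treatment is.

This pair's own difference changes by 0.3 kcal/mol between the two settings, within the rule's 0.4 kcal/mol; in electronic energy as in free energy, the lower reaction energy belongs to the chloro member.

How often such an estimate holds was counted on some computed cases of the class; for further cases it may hold less often.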